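`c1ccc([C:7]#[N+:4][S-:5])cc1.CS[CH:6]=[CH2:9]`

Two bonds have to be made in this step, C7-C6 and S5-C9, and the drawn reaction shows where they go: `c1ccc([C:7]#[N+:4][S-:5])cc1.CS[CH:6]=[CH2:9]>>CS[C@@H:6]1[C:7](c2ccccc2)=[N:4][S:5][CH2:9]1`. No bond has to be broken outright. C6-C9 drops to a single bond. C7-N4, drawn triple on the left, stands double on the right. The step drawn here, read from left to right, is a 1,3-dipolar cycloaddition of a nitrile sulfide to an alkene.

In the nitrile sulfide `[S-:5][N+:4]#[C:7]c1ccccc1` a chain runs from the phenyl ring through C7 and N4 to S5. N4 carries the formal positive charge and S5 the formal negative charge. In the alkene `[CH2:9]=[CH:6]SC`, C6 carries the methylthio group and C9 is the methylene end. The new bonds join C7 to C6 and S5 to C9, so the methylthio group ends up on the ring carbon next to C7, and the methylene carbon C9 stands next to S5. The product `CS[C@H:6]1[CH2:9][S:5][N:4]=[C:7]1c1ccccc1` holds a five-membered ring. Its members, in order round the ring, are C6, C7, N4, S5 and C9, and the phenyl ring stays on C7. On the right, the formal charges of the left side are gone, N4 is bonded to C7 and S5 alone, and C6 and C9 each have four single bonds. The product has two sulfur atoms: S5 in the ring and the one of the methylthio group, which carries no label.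

For the numbers along the path, energies are given in electronic energy at B3LYP-D3(BJ)/def2-SVP in the gas phase and a barrier is counted from the complex of the two partners, unless something else is named. The bonds are followed through their lengths and orders, and the charges are IAO charges and the bond orders are of Wiberg's kind, in the IAO basis. Along the path the bonds change in one stage.

The atoms to watch are C7 and C6 on one side, S5 and C9 on the other. At 2% of the stretch of the path in which the bonds change, the electronic energy at B3LYP-D3(BJ)/def2-SVP in the gas phase is 8.9 kcal/mol above the complex of the two partners, with C7-C6 at 2.75 Å (bond order 0.04), S5-C9 at 2.99 Å (0.07).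

How high does the path go? The calculation gives a barrier of 15.5 kcal/mol above the complex of the two partners, in electronic energy at B3LYP-D3(BJ)/def2-SVP in the gas phase. Beside it stands a barrier of 18.2 kcal/mol above the complex of the two partners, in electronic energy at ωB97M-V/def2-TZVP//B3LYP-D3(BJ)/def2-SVP in the gas phase.

Where on the stretch does the transition state lie? 42% of the stretch of the path in which the bonds change lies before the transition state. And how far have the forming bonds come there? At the transition state the two forming bonds stand, on average, at 30% of their change in bond order; under 40% counts as early and over 60% as late, so it is early; the per cent of the stretch measures something else, the place on the way.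

The bonds to read once more are C7-C6 and S5-C9. At 77% of the stretch of the path in which the bonds change, the electronic energy at B3LYP-D3(BJ)/def2-SVP in the gas phase is 3.3 kcal/mol below the complex of the two partners, with C7-C6 at 1.80 Å (bond order 0.81), S5-C9 at 2.33 Å (0.76). The point at 77% of that stretch is not the path's end: its energy stands 31.2 kcal/mol above the minimum at the product end of the path. The step has a reaction energy that comes to -34.5 kcal/mol between the minima at the two ends of the path, in electronic energy at B3LYP-D3(BJ)/def2-SVP in the gas phase. On the same geometries the more reliable ωB97M-V/def2-TZVP gives this step a reaction energy of -43.3 kcal/mol.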